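Notes to self on one step, drawn with labels: `Cc1ccc(-c2nc([S@@:1]([CH2:2][CH:8]=[CH2:4])=[O:3])c3cc(Cl)ccc3n2)cc1>>n1c(-c2ccc(cc2)C)nc2c(cc(Cl)cc2)c1[S:1][O:3][CH2:4][CH:8]=[CH2:2]`.

On seeing these structures, the forecaster thought that the allylic partner on sulfur was weak and that the sulfoxide bond was polar and high in energy. It reasoned that this should ease the step.

As drawn, the step is a [2,3]-sigmatropic shift of an allyl sulfoxide.

Reading the drawing, in the reactant S1 bears O3, the allylic carbon C2 and a ring carbon of the bicyclic core. In the product S1 keeps that ring carbon and bears O3, and O3 bears C4. So C4-O3 forms, C2-S1 breaks, S1-O3 drops to a single bond, C4-C8 falls to a single bond, and C8-C2 rises to a double bond.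

The forecaster argued that the electron-withdrawing quinazoline ring on sulfur should lower the barrier slightly. It reasoned that the same ring should also reduce the nucleophilicity of O3, which would partly offset the gain. The forecaster concluded that the two effects should leave the barrier a little below that of a simple aryl case. The forecaster judged the chlorine and the tolyl group too remote to matter much.

For the geometry, the forecaster reasoned that the large radius of sulfur should give a clearly stretched C2-S1 at the transition state. It expected C4-O3 to stay far from its final length there. It pictured a fairly balanced saddle point.

Now the calculation. The neural network potential OrbMol v2 yielded coordinates and energies. For the energies, counting starts at the minimum at the start of the path, in gas-phase electronic energy.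

The step carries a 20.4 kcal/mol barrier. The blind guess of 19.0 kcal/mol for the barrier ended up 1.4 kcal/mol too low. Its energy balance shows a reaction energy that comes to -6.4 kcal/mol from start to end of the path. The barrier belongs to a single initial conformer.

Next, the bond on the sulfur side. The optimised structures have a C2-S1 length of 1.84 Å at the start of the path and C2-S1 measuring 2.39 Å at the saddle. The forecast of 2.35 Å for C2-S1 proved 0.04 Å too short.

To compare the bonds at the saddle point, a note on the scale: GFN2-xTB provided the Wiberg bond orders. Around sulfur the saddle point shows a bond order of 0.37 for C2-S1 in the transition state and a bond order of 1.65 for S1-O3. In the three-carbon unit it shows a bond order of 1.47 for C8-C2 and a bond order of 1.48 for C4-C8. The remaining bond comes in with a bond order of 0.31 for C4-O3.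

Last item, the lengths of that new bond. The product has C4-O3 at 1.45 Å in the path's last minimum, and the saddle point has a C4-O3 separation of 2.06 Å at the transition state. The forecast of 2.05 Å for C4-O3 turned out 0.01 Å too short. The potential was built to copy ωB97M-V with def2-TZVPD. A shift fitted to DFT on like steps lowered the energy of the saddle point by three tenths of a kcal/mol. The sign of the gas-phase reaction energy is no guide to solution, where an allylic sulfoxide is as a rule favoured over its sulfenate, though less so with an electron-poor ring on sulfur.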